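Start with the drawing, `CC(C)[N:1]=[N+:6]=[N-:8].C/[CH:7]=[CH:5]/OC(F)(F)F>>CC(C)[N:1]1[N:6]=[N:8][C@@H:5](OC(F)(F)F)[C@@H:7]1C`, and look at what sits on the reacting atoms. N1 of the azide carries an isopropyl group. The chain runs on through N6, with a formal plus charge, to N8, with a formal minus charge. On the alkene, C5 bears an oxygen that leads on to a trifluoromethyl group, and C7 bears a methyl group.

What has to change between the two sides? N1-C7 forms and N8-C5 forms, so a ring of five atoms closes: N1, N6, N8, C5 and C7. In the drawn product, N1-N6 has dropped to a single bond, and C7-C5 has dropped to a single bond as well.

The step drawn here, read from left to right, is a 1,3-dipolar cycloaddition of an azide to an alkene.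

Now you can put the questions. How high is the barrier of this saddle point? Does one saddle point carry one number, or several? What becomes of the number when you change the level of theory? And what becomes of it when a continuum surrounds the molecules?

Fix the terms before any energy: unless something else is named, an energy here is an electronic energy at ωB97M-V/def2-TZVP on geometries from B3LYP-D3(BJ)/def2-SVP in the gas phase and a barrier is counted from the separated molecules. How high, then? This saddle point has a 23.8 kcal/mol barrier in electronic energy above the separated molecules at ωB97M-V/def2-TZVP//B3LYP-D3(BJ)/def2-SVP in the gas phase.

Now change the level. Keeping the structures of the saddle point and of the minima on both sides as B3LYP-D3(BJ)/def2-SVP gave them, the barrier in electronic energy above the separated molecules in the gas phase is 16.0 kcal/mol at B3LYP-D3(BJ)/def2-SVP, 19.5 kcal/mol at M06-2X/6-31G(d), 16.4 kcal/mol at PBE0-D3(BJ)/def2-SVP, 21.9 kcal/mol at PBE0-D3(BJ)/def2-TZVP and 23.8 kcal/mol at ωB97M-V/def2-TZVP. Can you put those values against the level that supplied the geometries? Take the first comparison: from B3LYP-D3(BJ)/def2-SVP to M06-2X/6-31G(d)//B3LYP-D3(BJ)/def2-SVP the barrier, counted from the separated molecules, rises by 3.5 kcal/mol; both barriers are in electronic energy in the gas phase. The second comparison stays with the same basis set: from B3LYP-D3(BJ)/def2-SVP to PBE0-D3(BJ)/def2-SVP//B3LYP-D3(BJ)/def2-SVP the barrier, counted from the separated molecules, moves by 0.4 kcal/mol: the two values count as about the same; both barriers are in electronic energy in the gas phase. And the third? From B3LYP-D3(BJ)/def2-SVP to PBE0-D3(BJ)/def2-TZVP//B3LYP-D3(BJ)/def2-SVP the barrier, counted from the separated molecules, rises by 5.9 kcal/mol; both barriers are in electronic energy in the gas phase.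

That leaves the surroundings, which you can take one model at a time. Begin with this case: going from the gas phase to a conductor-like polarizable continuum model of acetonitrile at B3LYP-D3(BJ)/def2-SVP, in electronic energy, raises the barrier, counted from the separated molecules, by 1.1 kcal/mol. With the second model of that solvent, going from the gas phase to the SMD (solvation model based on density) continuum model of acetonitrile at B3LYP-D3(BJ)/def2-SVP, in electronic energy, moves the barrier, counted from the separated molecules, by 0.4 kcal/mol: the two values count as about the same. Now change the solvent: going from the gas phase to a conductor-like polarizable continuum model of toluene at B3LYP-D3(BJ)/def2-SVP, in electronic energy, moves the barrier, counted from the separated molecules, by 0.7 kcal/mol: the two values count as about the same. The fourth case is this one: going from the gas phase to the SMD (solvation model based on density) continuum model of toluene at B3LYP-D3(BJ)/def2-SVP, in electronic energy, moves the barrier, counted from the separated molecules, by 0.8 kcal/mol: the two values count as about the same.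

Where does the step lead, once the ring has closed? The step has a -21.8 kcal/mol reaction energy in electronic energy between the minima at the two ends of the path at B3LYP-D3(BJ)/def2-SVP in the gas phase. It also has a -26.0 kcal/mol reaction energy in electronic energy between the minima at the two ends of the path at ωB97M-V/def2-TZVP//B3LYP-D3(BJ)/def2-SVP in the gas phase.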